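`N/[C:14]([OH:16])=[C:7](\O)[CH2:1][CH3:5]>>N[C:14](=[O:16])[C:7](O)=[CH2:1].[CH4:5]` is the first reaction and `[H]/[N:4]=[C:3](\C)[C:9]1(N)C[CH:6]1C.[H][H]>>C/[C:3]([NH2:4])=[C:9](/N)C[CH2:6]C` is the second. In the first reaction the reactant is an open chain of four carbons, and C14 and C7 are the two carbons of its double bond. C14 stands at the end of the chain and carries an amino group and a hydroxyl group made up of O16 and H16. C7 carries a second hydroxyl group, unlabelled, and an ethyl group. C1 is the methylene carbon of that ethyl group, bonded to C7, and C5 is its terminal methyl carbon. In the second reaction one reactant holds a carbon-nitrogen double bond between N4 and C3. N4 bears one hydrogen; C3 bears a methyl group and is bonded to C9. C9 is a corner of a three-membered carbon ring and also carries an amino group. C6 is another corner of that ring, bonded to C9, and it bears a methyl group and one hydrogen; the third corner is an unlabelled methylene carbon. Ha and Hb are the two atoms of the other reactant, a hydrogen molecule.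

Now the changes in the first reaction. The named hydrogen starts on oxygen and ends on carbon: O16-H16 breaks and C5-H16 forms. C1-C5 breaks in the same step, and that cuts the methyl carbon away from the chain; with H16 on it, C5 holds four hydrogens and leaves as methane. Three bonds along the skeleton change their order as drawn: C14-O16 rises to a double bond, C14-C7 drops to a single bond and C1-C7 rises to a double bond. The reacting atoms H16, O16, C14, C7, C1 and C5 form a ring of six atoms at the transition state. Two molecules stand at the end. Beside methane there is a chain of three carbons: C14 is now a carbonyl carbon that keeps its amino group, and C7 keeps its hydroxyl group and shares the double bond with C1, a methylene end. The carbonyl group, the methylene end and the methane were all absent at the start.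

In the second reaction Ha-Hb breaks and both of its atoms are taken up: N4-Ha forms at the nitrogen and C6-Hb forms at carbon. C6-C9 breaks in the same step, and the three-membered ring opens. C3-N4 drops to a single bond and C9-C3 rises to a double bond. The reacting atoms Ha, Hb, C6, C9, C3 and N4 form a ring of six atoms at the transition state. One molecule stands at the end, an open chain. N4 is now an amino nitrogen with two hydrogens. C6 now bears two hydrogens and its methyl group, and with the unlabelled methylene carbon it completes a propyl group on C9. C3 and C9 share a carbon-carbon double bond, and each carries an amino group. That double bond and the propyl group were absent at the start; the ring, the carbon-nitrogen double bond and the hydrogen molecule are gone.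

Read side by side, the two drawings share several features. In each, a carbon-carbon single bond breaks, a hydrogen ends on a carbon that belonged to that broken bond, and a double bond moves along the skeleton. Each reaction ends with a carbon-carbon double bond in a molecule that bears an amino group. They part in other respects. In the first reaction two bonds break and one forms; in the second two break and two form. The migrating hydrogen of the first reaction comes from a hydroxyl group, while those of the second come from a hydrogen molecule. Oxygen stands in the reacting ring of the first and nitrogen in that of the second. The first starts from an open chain and ends as two molecules; the second starts with a three-membered ring and ends as one open chain.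

On the left of the two arrows, the second reaction starts from two molecules, the first reaction from one; in both a hydrogen is among the atoms whose bonds form or break.

The level is ωB97M-V/def2-TZVP on geometries from B3LYP-D3(BJ)/def2-SVP in the gas phase throughout; the first reaction's barriers are counted from the minimum at the reactant end of the path, the second's from the separated molecules. A frequency calculation at B3LYP-D3(BJ)/def2-SVP gives the zero-point and thermal terms; the temperature is 298.15 K.

For the first reaction, in kcal/mol: 57.4 in electronic energy, 52.6 with zero-point energy, 52.4 as an enthalpy, 53.2 as a free energy (harmonic, 1 atm), 52.9 as a free energy (low modes after Grimme, 1 M).

For the second reaction, in kcal/mol: 57.6 in electronic energy, 59.3 with zero-point energy, 57.4 as an enthalpy, 66.8 as a free energy (harmonic, 1 atm), 64.6 as a free energy (low modes after Grimme, 1 M).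

The second reaction brings a ring-bearing molecule and a hydrogen molecule to one saddle point, and the first brings its chain alone. From 1 atm to 1 M: the second reaction's free-energy barrier, in which two molecules become one saddle point, falls by 1.9 kcal/mol at 298.15 K (RT ln 24.46); the first reaction's, in which one species goes in, stays as it is. Apart from the standard state, the last step moves the first reaction's barrier by -0.3 and the second's by -0.3 kcal/mol: the low modes' treatment after Grimme.

With an open chain on one side and a three-membered ring and its partner on the other, in electronic energy the two barriers lie within 1.0 kcal/mol of each other; in free energy (low modes after Grimme, 1 M) the second reaction's is the higher by 11.7 kcal/mol. The chain that sheds methane and the ring that opens under a hydrogen molecule both end with a hydrogen newly on carbon. Zero-point energy changes the first reaction's barrier less the second's by -6.5, the step to enthalpy by +1.7, the step to free energy by -8.6 and the last step by +1.9 kcal/mol: -11.5 kcal/mol in all, from -0.2 kcal/mol in electronic energy to -11.7 kcal/mol in free energy (low modes after Grimme, 1 M); a plus raises the first reaction's barrier against the second's. Of the four steps the step to free energy moves the gap most; the parts of the step to free energy and of the last step have opposite signs.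

Taking the ring with its partner and the open chain in turn, from enthalpy to free energy (harmonic, 1 atm) the second reaction's barrier shifts by +9.4 and the first reaction's by +0.8 kcal/mol; 8.6 kcal/mol lies between the two steps, and the higher one is the second reaction's.

The chain of the first reaction is still one structure at its saddle point. The first reaction's step from enthalpy to free energy (harmonic, 1 atm), +0.8 kcal/mol, by its parts: 0.0 from translation, 0.0 from rotation, +0.8 kcal/mol from vibrations. In the second reaction the ring-bearing molecule and the hydrogen molecule are one structure at the saddle point. The second reaction: translation +8.3, rotation +0.9, vibrations +0.2 kcal/mol: together the step of +9.4 kcal/mol from enthalpy to free energy (harmonic, 1 atm). Across the two molecules of one drawing and the single molecule of the other, translation and rotation, the motion of whole molecules, move the second reaction's barrier by +9.2 and the first reaction's by 0.0 kcal/mol.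

For the present pair, a lone chain and a ring-bearing molecule with its hydrogen partner, as in 100 of 100 pairs of this kind, the reaction from two molecules has the higher step from enthalpy to free energy. Two molecules that move and turn freely become one structure at the saddle point; motions of whole molecules become vibrations, entropy is lost, and at 298.15 K that loss raises the free-energy barrier. Between the two drawn reactions, the largest single step in size is the step from electronic energy to electronic energy with zero-point energy in the first reaction, -4.8 kcal/mol, and the step from enthalpy to free energy (harmonic, 1 atm) in the second, +9.4 kcal/mol.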